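`O=[c:8]1[o:7][c:6](-c2ccc(OC(F)(F)F)o2)[n:9][s:1]1`

Start with the five-membered ring on the left of the drawing. C8 carries a carbonyl oxygen and stands between O7 and S1. C6 stands between O7 and N9, and it carries a furan ring with a trifluoromethoxy group on it. Written out with its labels, the step you are looking at is `O=[c:8]1[o:7][c:6](-c2ccc(OC(F)(F)F)o2)[n:9][s:1]1>>O=[C:8]=[O:7].FC(F)(F)Oc1ccc([C:6]#[N+:9][S-:1])o1`. As drawn, from left to right, this step is a loss of carbon dioxide from a 1,3,4-oxathiazol-2-one to a nitrile sulfide. Two bonds break, C6-O7 and S1-C8. You can read the outcome off the drawing: C8 and O7 leave with the carbonyl oxygen as carbon dioxide, while C6, N9 and S1 stay on the furan ring as a chain of three atoms.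

What would you expect from these structures alone? The forecaster judged S1-C8 to be a long and weak bond to a carbonyl carbon. The forecaster reasoned that C6-O7 would be harder to cleave, since O7 would have to give up partial double-bond character to C6. The forecaster concluded that S1-C8 should stretch first, with C6-O7 lagging behind. The transition state should lie central, roughly midway between the intact ring and the separated fragments. You would then expect one transition state and one stage. The forecaster guessed a figure for the barrier as well. It reasoned that the furan ring would stabilise the developing nitrile character at C6, and it thought the trifluoromethoxy group would dampen that effect.

Now follow the path from the reactant end. The level is B3LYP-D3(BJ)/def2-SVP in the gas phase and the energies are given in electronic energy, unless something else is named; a barrier is counted from the minimum at the reactant end of the path. Bond orders are Wiberg bond orders in the IAO basis. The blind forecast that the path would run in one stage holds: the path runs in one stage.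

Where does the transition state lie? The transition state lies at 49% of the stretch of the path in which the bonds change. How far have the bond changes come there? The blind forecast that the transition state would be central does not hold: judged by how far the bond changes have come at the transition state, 61% on average (under 40% early, over 60% late), the transition state is late; the per cent of the stretch says where it lies on the way, which is another measure. Now look at C6-O7 and S1-C8: 50% into the stretch of the path in which the bonds change, the electronic energy at B3LYP-D3(BJ)/def2-SVP in the gas phase stands at 35.6 kcal/mol above the minimum at the reactant end of the path; C6-O7 is 2.04 Å long (bond order 0.26), S1-C8 is 2.21 Å long (0.51).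

Do the two bonds change together or one after the other? The blind forecast that S1-C8 would change before C6-O7 along the path does not hold: along the path S1-C8 lags behind C6-O7. Now take each bond by itself: C6-O7 is half changed at 33% of the stretch of the path in which the bonds change, and S1-C8 is half changed at 49% of that stretch.

How high is the climb? The calculation gives a barrier in electronic energy above the minimum at the reactant end of the path at ωB97M-V/def2-TZVP//B3LYP-D3(BJ)/def2-SVP in the gas phase that comes to 43.7 kcal/mol. Beside it stands a barrier in electronic energy above the minimum at the reactant end of the path at B3LYP-D3(BJ)/def2-SVP in the gas phase that comes to 35.5 kcal/mol. The blind forecast of 33.0 kcal/mol for the barrier in electronic energy above the minimum at the reactant end of the path at B3LYP-D3(BJ)/def2-SVP in the gas phase lies 2.5 kcal/mol under the calculated value.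

Then look at C6-O7 and S1-C8 once more: 98% into the stretch of the path in which the bonds change, the electronic energy at B3LYP-D3(BJ)/def2-SVP in the gas phase stands at 20.2 kcal/mol above the minimum at the reactant end of the path; C6-O7 is 2.46 Å long (bond order 0.02), S1-C8 is 2.68 Å long (0.11). The point at 98% of that stretch is not the path's end: its energy stands 12.5 kcal/mol above the minimum at the product end of the path. The calculation finds a reaction energy of 7.7 kcal/mol in electronic energy between the minima at the two ends of the path at B3LYP-D3(BJ)/def2-SVP in the gas phase. On the same geometries the more reliable ωB97M-V/def2-TZVP gives this step a reaction energy of +18.0 kcal/mol.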